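Reading the two partners as drawn: in `[CH:3]#[N+:4][S-:5]` the terminal carbon C3 carries one hydrogen and nothing else, N4 sits in the middle with the formal plus charge, and S5 is the terminal sulfur with the formal minus charge. In `C[C:9](C)=[CH:8]c1ccc(Cl)cc1` the alkene carbon C9 carries two methyl groups, and the alkene carbon C8 carries one hydrogen and a para-chlorophenyl group. The whole step as drawn: `[CH:3]#[N+:4][S-:5].C[C:9](C)=[CH:8]c1ccc(Cl)cc1>>C[C:9]1(C)[CH:3]=[N:4][S:5][C@H:8]1c1ccc(Cl)cc1`.

As drawn, from left to right, this step is a 1,3-dipolar cycloaddition of a nitrile sulfide to an alkene.

Who joins whom, for my own later use: the carbon end of the three-atom chain, C3, bonds to C9, the carbon with the two methyl groups. The sulfur end of the chain, S5, bonds to C8, the carbon with the aryl group. Two bonds form, then: C3-C9 and S5-C8. C3-N4 is drawn triple in the reactant and double in the product. C9-C8 drops to a single bond. All atoms of both molecules end up in one product, and nothing is split off.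

The product is `C[C:9]1(C)[CH:3]=[N:4][S:5][C@H:8]1c1ccc(Cl)cc1`, and what is new in it is a five-membered ring. The formal charges of the chain are gone. C3 now bears its hydrogen and a double bond to N4, C9 is a ring carbon with two methyl groups, and C8 is a stereocentre as drawn, with its hydrogen and its aryl group. The chlorine stays where it was on the aryl ring.

Gas phase, electronic energies, barriers from the separated molecules; the geometries come from B3LYP-D3(BJ)/def2-SVP. Between B3LYP-D3(BJ)/def2-SVP and B3LYP-D3(BJ)/def2-TZVP this step's barrier moves by +2.4 kcal/mol: from 6.1 kcal/mol to 8.5 kcal/mol. That move has a median of +3.0 kcal/mol in its class (453 steps computed alike) and runs from +2.2 kcal/mol to +4.1 kcal/mol in eight of ten: this step lies inside that span. What to allow for on a next step of this class computed alike: 1.1 kcal/mol around the barrier at B3LYP-D3(BJ)/def2-SVP with the class's median added, as in eight of ten or more of these steps. On this step itself 6.1 kcal/mol with the median added gives 9.1 kcal/mol, 0.6 kcal/mol from the 8.5 kcal/mol at B3LYP-D3(BJ)/def2-TZVP: within that allowance.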